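`CC(C)(C)[C:5]1=[CH:8][CH:7]=[CH:6][C:1](C)(C)[S:9]1>>CC(C)(C)[C:5](/[CH:8]=[CH:7]\[CH:6]=[C:1](C)C)=[S:9]`

`CCO[C:5]1=[CH:8][CH:7]=[CH:6][C:1](C)(C)[S:9]1>>CCO[C:5](/[CH:8]=[CH:7]\[CH:6]=[C:1](C)C)=[S:9]`

Each of the two reactions drawn here, read from left to right, is a six-electron ring opening of a 2H-thiopyran, in which the bond from sulfur to the saturated ring carbon breaks, to an open-chain thiocarbonyl compound with a cis middle double bond.

The single change between the two structures: the tert-butyl member carries a tert-butyl group on C5, and the ethoxy member carries an ethoxy group there, joined through its oxygen. Everything else in the two reactants is drawn alike. Each is a six-membered ring of five carbons and one sulfur. In that ring, S9 is bonded to C1 and C5. C1 is the saturated carbon and bears two methyl groups. C5 and C8 share a double bond, as do C6 and C7. In both members, S9-C1 breaks and the ring opens there. Around the chain, S9-C5 rises to a double bond, C1-C6 rises to a double bond and C7-C8 rises to a double bond, while C6-C7 drops to a single bond and C8-C5 drops to a single bond. The changed group sits on C5, next to S9, the sulfur end of the bond that breaks. C5 is itself an end of S9-C5 and C8-C5. Both products are open chains. C5 is a thiocarbonyl carbon holding its group, and the chain runs through C8, C7 and C6 to C1, which keeps its two methyl groups.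

The numbers compared are barriers at B3LYP-D3(BJ)/def2-SVP in the gas phase; both members' barriers are counted from the reactant at its lowest located minimum; the geometries come from B3LYP-D3(BJ)/def2-SVP for both kinds of energy, the harmonic frequencies from the same level; which barrier is the lower is said only for gaps over 1.0 kcal/mol; the free energies are for 298.15 K, each molecule taken as an ideal gas at 1 atm.

In electronic energy the barrier is 25.8 kcal/mol for the tert-butyl member and 16.4 kcal/mol for the ethoxy member, a gap of 9.4 kcal/mol with the ethoxy member as the lower.

For the tert-butyl member the barrier in free energy is 23.8 kcal/mol, for the ethoxy member it is 15.3 kcal/mol, a gap of 8.5 kcal/mol with the ethoxy member as the lower.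

The barriers move by -2.0 kcal/mol for the tert-butyl member and by -1.1 kcal/mol for the ethoxy member between electronic energy and free energy; the ethoxy member's barrier less the tert-butyl member's makes a gap of -9.4 kcal/mol before the change and of -8.5 kcal/mol after, a move of 0.9 kcal/mol.

Over 263 counted pairs, made of 242 reactions of this class, by size, the median move is 1.6 kcal/mol for a barrier and 0.2 kcal/mol for a gap, and eight gaps of ten move by 0.7 kcal/mol or less; where the gap is called in electronic energy, in 160 pairs, the order holds in free energy in 150, turns in none and is too close to call in 10; this pair is one of those counted.

Should a further pair of this class come up, the gap in free energy is estimated as the gap in electronic energy, plus or minus 0.7 kcal/mol in eight cases of ten; a single barrier is another matter: its median move, 1.6 kcal/mol, is at least twice the gap's, 0.2 kcal/mol; these numbers are on the change of the kind of energy alone, not on how true the harmonic treatment is.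

Worked on this pair: a move of 0.9 kcal/mol, beyond the 0.7 kcal/mol that eight of ten keep; and the order stands: the lower barrier is the ethoxy member's in electronic energy and in free energy.

How often such an estimate holds was counted on some computed cases of the class; for further cases it may hold less often.

The electronic barriers are better taken from ωB97M-V/def2-TZVP, which on the same geometries gives 33.8 kcal/mol for the tert-butyl member and 25.4 kcal/mol for the ethoxy member.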